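On seeing the two reactants, the forecaster pictured a side-on approach, and it reasoned that one ring of four reacting atoms would do all the work in a single event. You can read the bookkeeping off the drawings yourself. The reactants are `C#CN(C)N=C=N` and `[H][H]`, and the product is `C#CN(C)/N=C/N`. With labels the whole step is `C#CN(C)N=[C:9]=[NH:3].[H][H]>>C#CN(C)/N=[CH:9]/[NH2:3]`. C9-Ha forms. N3-Hb forms. Hb-Ha breaks. Between C9 and N3 the reactant is drawn with a double bond and the product with a single one.

How high should the barrier be? The forecaster reasoned that the bond in the small reactant would be strong and nonpolar. It thought that the ring would force the two new bonds to stand at roughly right angles to the breaking one, so overlap should be poor. Some relief was expected from the polarity of the carbon-nitrogen double bond. The forecaster reasoned that the hydride-like hydrogen should aim at C9 and that the proton-like hydrogen should aim at N3. The forecaster thought that the cumulated arrangement would help as well. It argued that the nitrogen substituent at the other side, with its methyl and ethynyl groups, would feed electron density toward C9, so that it should push the barrier up slightly. From all this the forecaster concluded that the barrier should be typical for an uncatalysed addition of this kind to a polar double bond.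

And the geometry? The forecaster expected Hb-Ha to be stretched but not yet broken, and it expected N3-Hb to be partly formed. Where would the saddle point sit? The forecaster reasoned that a product of lower energy and a costly barrier would pull in opposite directions, so the transition state should be central.

Now turn to the calculation, geometry first. The saddle point shows C9-Ha at 1.50 Å and N3-Hb at 1.38 Å and Hb-Ha at 1.04 Å at the transition state. A word on definitions before you look at the electrons: bond orders are Wiberg bond orders in the IAO basis and charges are IAO charges, at B3LYP-D3(BJ)/def2-SVP on the data set's geometries. What do the two new bonds look like there? The calculation gives a C9-Ha bond order of 0.38 at the transition state and an N3-Hb bond order of 0.37. For the breaking bond it gives an Hb-Ha bond order of 0.35. On how far each has come: C9-Ha has made 42% of its change in bond order, and N3-Hb has made 41% of its change in bond order. For the third bond, Hb-Ha has made 65% of its change in bond order. Over all of them, the three forming and breaking bonds have made 49% of their change in bond order on average. Where does the charge sit? The calculation puts -0.10 e on Ha and 0.22 e on Hb. On the heavy atoms it finds -0.48 e on N3 and 0.27 e on C9.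

Next you need energies, and a convention for them: unless something else is named, an energy here is an electronic energy at B3LYP-D3/TZVP in the gas phase, and a barrier is counted from the separate reactants, each as the data set optimised it on its own. The saddle point and the energies, at B3LYP-D3/TZVP, come from the RGD1 data set, which assigned the saddle point to this reaction with a trained classifier and reports no path followed from it at a DFT level; ours, on the data set's geometries, are the bond orders and charges, at B3LYP-D3(BJ)/def2-SVP. For the forward direction the calculation gives a barrier of 63.1 kcal/mol in electronic energy at B3LYP-D3/TZVP in the gas phase (above the separate reactants, each as the data set optimised it on its own). For the two sides it gives a reaction energy of -39.3 kcal/mol in electronic energy at B3LYP-D3/TZVP in the gas phase (between the molecules of the two sides, each as the data set optimised it on its own). For the way back it gives a reverse barrier in electronic energy at B3LYP-D3/TZVP in the gas phase (above the product as the data set optimised it on its own) that comes to 102.4 kcal/mol.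

Now go through the verdicts one by one. On the barrier: the blind forecast of 50.0 kcal/mol for the barrier in electronic energy at B3LYP-D3/TZVP in the gas phase (above the separate reactants, each as the data set optimised it on its own) came out 13.1 kcal/mol too low. On the nitrogen-hydrogen distance: the blind forecast of 1.35 Å for N3-Hb at the transition state came out 0.03 Å too short, which counts as a hit. On the hydrogen-hydrogen distance: the forecast of 1.05 Å for Hb-Ha came out 0.01 Å too long, which counts as a hit. On the position of the saddle point: the blind forecast that the transition state would be central holds: the saddle point is central.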